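What happens along the path of the step `C[C:9]#[C:4]C.c1cc(O[BH:5]Oc2ccoc2)co1>>C/[C:9](=[CH:4]\C)[B:5](Oc1ccoc1)Oc1ccoc1`, from the bonds that change to the height of the barrier?

On the left, B5 carries H5 and two furan rings, each joined to it through an oxygen atom. C9 and C4 are the two carbons of the triple bond, and each carries one methyl group. On the right, B5 sits on C9, the former H5 sits on C4, and both methyl groups remain in place. Two bonds form, C9-B5 and C4-H5, and one breaks, B5-H5. C9-C4 is drawn triple on the left and double on the right. As drawn, from left to right, this step is a hydroboration of an alkyne by a free monomeric borane, boron and hydrogen adding to one side over four centres.

From these structures the forecaster reasoned that the oxygen lone pairs would donate into the empty boron orbital. That donation should make boron a weaker electrophile toward the alkyne. The forecaster thought the furan rings would partly offset the donation, but it expected a barrier above those of more electrophilic boranes. The forecaster reasoned that boron would engage the alkyne first, so C9-B5 should change before C4-H5. The hydrogen shift should come behind it. The transition state should be central. The forecaster inferred a path in two stages from bonds forming out of step.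

What follows is electronic energy at B3LYP-D3(BJ)/def2-SVP in the gas phase wherever nothing else is named, with each barrier counted from the complex of the two partners. By bond order is meant the Wiberg bond order in the IAO basis.

The three bonds to watch are C9-B5, C4-H5 and B5-H5. At 2% of the stretch of the path in which the bonds change the electronic energy at B3LYP-D3(BJ)/def2-SVP in the gas phase is 15.7 kcal/mol above the complex of the two partners, with C9-B5 at 2.37 Å (bond order 0.16), C4-H5 at 2.41 Å (0.00), B5-H5 at 1.20 Å (0.93).

Where does the transition state lie? The transition state lies at 40% of the stretch of the path in which the bonds change. The blind forecast that the transition state would be central does not hold: judged by how far the bond changes have come at the transition state, 35% on average (under 40% early, over 60% late), the transition state is early; the per cent of the stretch says where it lies on the way, which is another measure.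

How high is the barrier? The calculation gives a 27.7 kcal/mol barrier in electronic energy above the complex of the two partners at ωB97M-V/def2-TZVP//B3LYP-D3(BJ)/def2-SVP in the gas phase. Beside it stands a 27.3 kcal/mol barrier in electronic energy above the complex of the two partners at B3LYP-D3(BJ)/def2-SVP in the gas phase. The blind forecast of 25.0 kcal/mol for the barrier in electronic energy above the complex of the two partners at B3LYP-D3(BJ)/def2-SVP in the gas phase was 2.3 kcal/mol too low.

Now the bonds one at a time. C9-B5 is half changed at 35% of the stretch of the path in which the bonds change. C4-H5 is half changed at 50% of that stretch. B5-H5 is half changed at 48% of that stretch. In the optimised structure of the saddle point, C9-B5 is further along than C4-H5 at the transition state. On the sequence of these two bonds, the blind forecast that C9-B5 would change before C4-H5 along the path has the numbers leaning in its favour: they put C9-B5 ahead, though not by enough on every measure for a firm call. The forecast that the path would run in two stages does not hold: the path runs in one stage.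

Then the atoms to look at are H5, C4 and B5. At 75% of the stretch of the path in which the bonds change the electronic energy at B3LYP-D3(BJ)/def2-SVP in the gas phase is 2.1 kcal/mol above the complex of the two partners, with C9-B5 at 1.53 Å (bond order 0.92), C4-H5 at 1.12 Å (0.83), B5-H5 at 1.80 Å (0.09).

The point at 75% of that stretch is not the path's end: its energy stands 39.6 kcal/mol above the minimum at the product end of the path. The step as a whole has a reaction energy of -37.5 kcal/mol in electronic energy between the minima at the two ends of the path at B3LYP-D3(BJ)/def2-SVP in the gas phase.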